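`CC/[CH:6]=[CH:2]/[CH2:1][S@+:8](C)[CH-:4]C(=O)OC`

An ester group sits on the carbanion carbon C4, a methyl group on the positive sulfur S8 and an ethyl group on the alkene carbon C6 in the step `CC/[CH:6]=[CH:2]/[CH2:1][S@+:8](C)[CH-:4]C(=O)OC>>CC[C@@H:6]([CH:2]=[CH2:1])[C@@H:4](C(=O)OC)[S:8]C`. The step drawn here, read from left to right, is a [2,3]-sigmatropic rearrangement of an allylic sulfonium or ammonium ylide. C6-C4 forms, C1-S8 breaks, C2-C1 rises to a double bond and C6-C2 drops to a single bond. The formal charges on S8 and C4 are absent from the drawn product.

The forecaster pictured a single concerted event with no intermediate. The barrier would then depend on the ease of folding the allyl fragment back over C4 and on the carbanion character surrendered at C4. The ester group should delocalize the negative charge, and this should mute the nucleophilic push of C4 and raise the barrier somewhat. The ethyl group should add a small cost at the bond-forming end. The forecaster judged that a weak carbon-sulfur bond and a strong forming carbon-carbon bond would bring the transition state early. For the overall step, the charge separation of the ylide should carry a penalty that the neutral sulfide would no longer pay. Replacing a carbon-sulfur bond by a carbon-carbon bond should add to this gain. Moving the alkene from an internal to a terminal position should give some of it back.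

What follows is electronic energy at ωB97M-V/def2-TZVP on geometries from B3LYP-D3(BJ)/def2-SVP in the gas phase, with each barrier counted from the minimum at the reactant end of the path, wherever nothing else is named. The calculation yields a 17.2 kcal/mol barrier in electronic energy above the minimum at the reactant end of the path at ωB97M-V/def2-TZVP//B3LYP-D3(BJ)/def2-SVP in the gas phase. The blind forecast of 13.0 kcal/mol for the barrier in electronic energy above the minimum at the reactant end of the path at ωB97M-V/def2-TZVP//B3LYP-D3(BJ)/def2-SVP in the gas phase was 4.2 kcal/mol too low.

The first correction brings a 16.5 kcal/mol barrier in electronic energy with zero-point energy above the minimum at the reactant end of the path at ωB97M-V/def2-TZVP//B3LYP-D3(BJ)/def2-SVP in the gas phase. Enthalpy comes next, with a 16.2 kcal/mol barrier in enthalpy above the minimum at the reactant end of the path at ωB97M-V/def2-TZVP//B3LYP-D3(BJ)/def2-SVP in the gas phase. The free energy of activation is the difference in Gibbs free energy between the saddle point and the starting minimum, the quantity that enters the rate of the step. The harmonic treatment yields a 17.3 kcal/mol barrier in free energy (harmonic, 1 atm) above the minimum at the reactant end of the path at ωB97M-V/def2-TZVP//B3LYP-D3(BJ)/def2-SVP in the gas phase. The change of standard state yields a 17.3 kcal/mol barrier in free energy (harmonic, 1 M) above the minimum at the reactant end of the path at ωB97M-V/def2-TZVP//B3LYP-D3(BJ)/def2-SVP in the gas phase. The treatment of the low modes brings a 16.9 kcal/mol barrier in free energy (low modes after Grimme, 1 atm) above the minimum at the reactant end of the path at ωB97M-V/def2-TZVP//B3LYP-D3(BJ)/def2-SVP in the gas phase. With the same change of standard state, there stands a 16.9 kcal/mol barrier in free energy (low modes after Grimme, 1 M) above the minimum at the reactant end of the path at ωB97M-V/def2-TZVP//B3LYP-D3(BJ)/def2-SVP in the gas phase.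

The level of theory is the next thing to vary. One set of structures, the saddle point and the minima on both sides as optimised at B3LYP-D3(BJ)/def2-SVP, gives a barrier in electronic energy above the minimum at the reactant end of the path in the gas phase of 6.5 kcal/mol at B3LYP-D3(BJ)/def2-SVP, 13.2 kcal/mol at M06-2X/6-311+G(d,p), 13.3 kcal/mol at ωB97X-D/def2-SVP and 17.2 kcal/mol at ωB97M-V/def2-TZVP. In electronic energy in the gas phase, the change from B3LYP-D3(BJ)/def2-SVP to M06-2X/6-311+G(d,p)//B3LYP-D3(BJ)/def2-SVP raises the barrier, counted from the minimum at the reactant end of the path, by 6.7 kcal/mol. In electronic energy in the gas phase, the change from B3LYP-D3(BJ)/def2-SVP to ωB97X-D/def2-SVP//B3LYP-D3(BJ)/def2-SVP raises the barrier, counted from the minimum at the reactant end of the path, by 6.8 kcal/mol.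

The step ends with a reaction energy that comes to -33.0 kcal/mol in electronic energy between the minima at the two ends of the path at ωB97M-V/def2-TZVP//B3LYP-D3(BJ)/def2-SVP in the gas phase. The blind forecast of -42.0 kcal/mol for the reaction energy in electronic energy between the minima at the two ends of the path at ωB97M-V/def2-TZVP//B3LYP-D3(BJ)/def2-SVP in the gas phase was 9.0 kcal/mol too low. The path also has a reaction energy that comes to -34.4 kcal/mol in electronic energy between the minima at the two ends of the path at B3LYP-D3(BJ)/def2-SVP in the gas phase.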